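Every bond of this molecule stays in place through the step, and the same drawing serves at both ends: `c1cc(/N=c2/s[n:3]([c:9](-[c:1]3[cH:2]cc(c[c:4]3[Cl:7])Cl)[n:5]2)[CH3:8])ccc1Br`. The part that moves is C9-C1, which joins the five-membered ring, carrying the bromophenylimino group, to the dichlorophenyl ring. No bond forms or breaks: this is the passage of two linked aromatic rings through one plane. Around C9-C1, N5 is bare, N3 bears a methyl group, C2 bears a hydrogen and C4 bears a chlorine. In the flat form N3 lines up with C2, and N5 with C4. OrbMol v2 (a neural network potential) supplied coordinates and energies.

The forecaster took the flat form in question and weighed its contacts: the methyl group on N3 pressing against H2, and Cl7 lying against the lone pair of N5. That arrangement seemed the better of the flat pair, since the alternative drove the methyl group into the chlorine, yet the forecaster still counted it as strained, with the wide exterior angles of the five-membered ring only softening the clash between methyl group and hydrogen. The contact between chlorine and N5 was judged to add crowding and electrostatic repulsion between lone pairs, with little relief from the faintly positive tip of the chlorine. Donation from the electron-rich amidine-like ring into the aryl ring was credited with a gain too small to outweigh this strain. The forecaster therefore placed the minimum at a strong twist, short of perpendicular because some overlap survived, with chlorine and methyl group on opposite faces. Reaching the flat form meant compressing both contacts at once, with some in-plane bending of C9-C1 to splay the rings, and the barrier was judged moderate, above that of a single ortho contact and far below the passage of chlorine past methyl.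

Gas-phase electronic energy is meant, counted from the starting form. Along the turn the path crosses a saddle point 12.3 kcal/mol above the start. The barrier rests on one starting conformer. The end lies at 0.3 kcal/mol against the start, which counts as level. Set beside the forecast, the energy reads as follows: for the barrier the forecast was 6.5 kcal/mol, 5.8 kcal/mol too low. The geometry comes next. The twist about C9-C1 reads 1° at the top of the barrier, against about 65° in the starting form and about 65° in the final form, and the forecast of 62° for the twist at the start was about 3° too narrow. The dihedral angle N3-C9-C1-C4 measures -179° at the top of the barrier. Each edge of the molecule can then be read in turn. On the edge where N3 faces C2, the closest contact at the top of the barrier is H8···H2 at 2.01 Å, and at the top of the barrier, where N5 meets C4, N5···Cl7 is down to 2.81 Å. The in-plane bending from the forecast can be checked in the final pair of values. In the starting form C9-C1 is 1.48 Å, at the top of the barrier 1.49 Å, in the final form 1.48 Å. The angle N5-C9-C1 runs from 120° in the starting form to 119° at the top of the barrier and to 121° in the final form. The potential was trained to match ωB97M-V in def2-TZVPD. All the figures above rest on that single surface, taken for this one molecule. Only this passage was computed, not the one that brings N3 past C4.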